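Notes for later. `C/[CH:8]=[CH:10]\N.N[CH:12]=O>>C[CH2:8][CH:10](N)[C:12](N)=O` is the first reaction, `C[CH:5]=[O:7].C[CH:11](C)[CH:9]=O>>C[C@H:5]([O:7][CH:9]=O)[CH:11](C)C` the second reaction. How far apart do the barrier for adding the carbon-hydrogen bond of formamide across the double bond of the aminopropene and the barrier for adding a carbon-carbon bond of isobutyraldehyde across the carbonyl group of acetaldehyde lie, in electronic energy and in free energy?

Start with the first reaction. The alkene is `C/[CH:8]=[CH:10]\N`, an aminopropene: C8 carries the methyl group, C10 carries the amino group, and the double bond joins them. Formamide is `N[CH:12]=O`: C12 is the formyl carbon, and it bears an amino group, the carbonyl oxygen and the hydrogen H12. C12-H12 breaks and C8-H12 forms, which carries H12 across to the methyl-bearing carbon of the double bond. C10-C12 forms, a new carbon-carbon bond between the formamide carbon and the carbon with the amino group. C10-C8 drops to a single bond. The amino group on C10, the methyl group on C8 and the amino group on C12 all stay where they are drawn. The product is `C[CH2:8][CH:10](N)[C:12](N)=O`: C8 now sits in an ethyl group, C10 bears an amino group and the new carboxamide group, and C12 carries no hydrogen. What stands at the end that was absent at the start is a carbon chain with a carboxamide group on it, and the carbon-carbon double bond is gone. Hydrogens in the starting drawing sit on the methyl group, on C8 and C10, on both amino groups and on C12.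

Now the second reaction. Acetaldehyde is `C[CH:5]=[O:7]`: C5 carries a methyl group and a hydrogen, and it is double-bonded to O7. Isobutyraldehyde is `C[CH:11](C)[CH:9]=O`: C11 carries two methyl groups and a hydrogen, and C9 is the aldehyde carbon, bonded to C11, to its own hydrogen and to an unlabelled carbonyl oxygen. C11-C9 breaks, which takes isobutyraldehyde apart into an isopropyl group and a formyl group. C11-C5 forms, putting the isopropyl group on the acetaldehyde carbon. C9-O7 forms, putting the formyl group on the acetaldehyde oxygen. C5-O7 drops to a single bond. The methyl groups on C5 and C11 stay where they are drawn. The product is `C[C@H:5]([O:7][CH:9]=O)[CH:11](C)C`, a formate ester. C5 bears a hydrogen, a methyl group, O7 and C11, and the drawing marks its stereocentre. C9 keeps its hydrogen and its carbonyl oxygen and is now bonded to O7. Hydrogens in the starting drawing sit on the methyl groups and on C5, C11 and C9, and each stays on its carbon from start to finish.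

Alike in both drawings: a single bond is split, and its ends go to the ends of a double bond. The drawings part on what is split and on what takes it up: a carbon-hydrogen bond and a carbon-carbon double bond in the first reaction, a carbon-carbon bond and a carbon-oxygen double bond in the second reaction. The first reaction ends with an amine and an amide on a saturated chain, the second reaction with an ester. Nitrogen stands in the first drawing and is absent from the second.

Reading across both drawings, in the first reaction a hydrogen is among the atoms whose bonds form or break, in the second reaction none is; both start from two molecules and end as one; the two are paired because their electronic barriers lie within 5.0 kcal/mol, their heavy atoms within three, they share no molecule and are not of one class.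

In the calculation each saddle point holds the reacting atoms in a ring of four atoms.

Each barrier is counted from the separated molecules; all stand at ωB97M-V/def2-TZVP on geometries from B3LYP-D3(BJ)/def2-SVP in the gas phase. A frequency calculation at B3LYP-D3(BJ)/def2-SVP gives the zero-point and thermal terms; the temperature is 298.15 K. For the first reaction, in kcal/mol: 70.9 in electronic energy, 71.1 with zero-point energy, 69.8 as an enthalpy, 84.0 as a free energy (harmonic, 1 atm), 82.0 as a free energy (low modes after Grimme, 1 M). The second reaction's barrier in kcal/mol: electronic energy 70.3; with zero-point energy 71.5; enthalpy 70.6; free energy (harmonic, 1 atm) 84.4; free energy (low modes after Grimme, 1 M) 82.6. Moving the standard state from 1 atm to 1 M lowers both free-energy barriers by 1.9 kcal/mol at 298.15 K (RT ln 24.46): in each reaction two molecules become one saddle point. The low modes' treatment after Grimme moves the first reaction's barrier by -0.1 and the second's by +0.1 kcal/mol in the last step, apart from the standard state.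

In electronic energy and in free energy (low modes after Grimme, 1 M) alike the two barriers lie within 1.0 kcal/mol of each other. Zero-point energy gives -1.0, the step to enthalpy -0.4, the step to free energy +0.4 and the last step -0.2 kcal/mol to the first reaction's barrier less the second's: in sum -1.2 kcal/mol, from +0.6 kcal/mol in electronic energy to -0.6 kcal/mol in free energy (low modes after Grimme, 1 M); a plus raises the first reaction's barrier against the second's. Of the four steps zero-point energy moves the gap most; in 57 of every 100 pairs of this kind (a hydrogen at the changing bonds in one reaction alone; both from two molecules to one) chosen as this one is, computed alike, in which one step leads at all, the same step leads. Zero-point energy shifts the first reaction's barrier by +0.2 and the second reaction's by +1.2 kcal/mol; the lower of the two steps is the first reaction's.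

C12-H12 breaks in formamide, where it joins the hydrogen H12 to the carbon that carries the amino group and the carbonyl oxygen. Before anything changes the first reaction has ten bonds to hydrogen as drawn, the second twelve. Above 2,500 cm-1 the first reaction has ten modes in the two separate molecules and nine at the saddle point, the second twelve and twelve; in both the first count equals the number of bonds to hydrogen atoms; the first reaction has one such mode fewer at its saddle point and one bond to hydrogen that breaks, C12-H12; the second reaction has none fewer and none that breaks. The modes above 2,500 cm-1 move the first reaction's barrier by -4.9 and the second's by +0.6 kcal/mol: the first reaction's part is the lower; all other modes together move the first's by +5.1 and the second's by +0.6 kcal/mol. What the modes above 2,500 cm-1 take in the first reaction, all other modes together about give back. The zero-point step is the lower where a hydrogen is among the atoms whose bonds form or break, as in 67 of 100 pairs of this kind; here every pair of the kind is counted, whichever step leads, and only the two zero-point steps are compared.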